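Bonds to make and break, by atom label, read off this step: `CC(=O)OC[C:3]#[N+:2][N-:5][CH:6]=[CH2:8]>>CC(=O)OC[C:3]1=[N:2][N:5]=[CH:6][CH2:8]1`. As drawn, from left to right, this step is a 1,5-electrocyclisation of an N-vinyl nitrile imine. C3-C8 forms, the one link between atoms that stand apart on the left side, and it closes the ring. The drawing has no bond that breaks outright. The triple bond from C3 to N2 stands as a double bond on the right side. C6-C8 drops to a single bond. N5-C6 rises to a double bond. On the left is an open chain: C3 is triply bonded to N2, N2 carries the formal plus charge, N5 next to it carries the formal minus charge, and N5 bears the vinyl group, with C6 as its inner carbon and C8 as its methylene end. On the right is a neutral five-membered ring with two adjacent nitrogens and three carbons. Both formal charges are gone there. At the reacting atoms, C3 bears the acetoxymethyl group, an acetate ester joined through its oxygen and a methylene, and C8 bears two hydrogens. Both levels are run on one set of geometries, from B3LYP-D3(BJ)/def2-SVP; electronic energies in the gas phase are used throughout; by reaction energy is meant the difference between the reactant and the product, each at its lowest located minimum. This step's reaction energy reads -36.8 kcal/mol at B3LYP/def2-SVP and -37.6 kcal/mol at B3LYP-D3(BJ)/def2-SVP: a shift of -0.8 kcal/mol. Over 133 counted steps of this class, the median shift is -1.5 kcal/mol, with eight of ten between -2.1 kcal/mol and -0.7 kcal/mol; this step, one of those counted, lies inside that span. On a further step of the class, take 1.5 kcal/mol off its reaction energy at B3LYP/def2-SVP to estimate the one at B3LYP-D3(BJ)/def2-SVP; 0.8 kcal/mol is the margin, that span's farthest reach from its median; what the margin covers is the shift's spread among the counted steps, not the error of either level. This step by the rule: -36.8 kcal/mol less 1.5 kcal/mol comes to -38.3 kcal/mol; at B3LYP-D3(BJ)/def2-SVP the calculation gives -37.6 kcal/mol; the two values lie 0.7 kcal/mol apart, inside the margin. This step's reaction energy is better taken from ωB97M-V/def2-TZVP, which on the same geometries gives -49.5 kcal/mol.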